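`FC(F)(F)[C:1]#[N+:4][O-:8].FC(F)(F)/[N:9]=[CH:6]/c1ccccc1>>FC(F)(F)[C:1]1=[N:4][O:8][C@H:6](c2ccccc2)[N:9]1C(F)(F)F`

`C=C[C:1]#[N+:4][O-:8].FC(F)(F)/[N:9]=[CH:6]/c1ccccc1>>C=C[C:1]1=[N:4][O:8][C@H:6](c2ccccc2)[N:9]1C(F)(F)F`

Taken from left to right as drawn, each of the two reactions is a 1,3-dipolar cycloaddition of a nitrile oxide to an imine.

One group separates the two reactions: C1 carries a trifluoromethyl group in the trifluoromethyl member and a vinyl group in the vinyl member. The left-hand side of each reaction has two separate molecules. One is the nitrile oxide, in which C1 is triple-bonded to N4, N4 bears a formal positive charge, and O8, bonded to N4, bears a formal negative charge. The other, the partner in both members, is the imine, with N9 double-bonded to C6, a trifluoromethyl group on N9, and a phenyl ring and one hydrogen on C6. The right-hand side of each reaction has one molecule, a ring of five atoms, C1, N4, O8, C6 and N9, in which the formal charges are gone. Two bonds exist there that the left-hand side lacks: C1-N9 and O8-C6. No bond breaks. C1-N4, a triple bond on the left-hand side, is a double bond on the right-hand side, and N9-C6 drops to a single bond. The changed group is bonded directly to an atom whose bonds change: on the left-hand side to C1 of the nitrile oxide, on the right-hand side to C1 of the ring, between N4 and N9.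

Two reaction energies within 1.0 kcal/mol of each other are too close to call; otherwise the more negative one is named as the lower; both reaction energies are defined alike: the difference between the separate, relaxed molecules of the two sides, with the left-hand side subtracted; reactants and products keep the structures optimised at B3LYP-D3(BJ)/def2-SVP, at whichever level their energy is computed; the reaction energies compared are electronic ones, for the gas phase. The trifluoromethyl member's reaction energy at B3LYP-D3(BJ)/def2-SVP amounts to -34.5 kcal/mol, the vinyl member's to -31.5 kcal/mol; the trifluoromethyl member's reaction energy is the lower of the two, by 3.0 kcal/mol. The trifluoromethyl member has a reaction energy of -27.8 kcal/mol at B3LYP-D3(BJ)/def2-TZVP, the vinyl member one of -24.4 kcal/mol: a difference of 3.4 kcal/mol, and the trifluoromethyl member lies lower. Subtracting the trifluoromethyl member's reaction energy from the vinyl member's gives the energy of a formal exchange: the vinyl member's reaction forwards, the trifluoromethyl member's backwards. The trifluoromethyl member's reaction energy shifts by +6.7 kcal/mol between B3LYP-D3(BJ)/def2-SVP and B3LYP-D3(BJ)/def2-TZVP; the vinyl member's shifts by +7.1 kcal/mol; the difference was +3.0 kcal/mol and becomes +3.4 kcal/mol: a change of 0.4 kcal/mol. The count for this class covers 81 pairs built from 67 reactions: one reaction energy shifts by 5.4 kcal/mol and a pair's difference by 0.6 kcal/mol (median sizes); in eight pairs out of ten the difference changes by 1.3 kcal/mol at most; ranking is possible at B3LYP-D3(BJ)/def2-SVP for 67 pairs: at B3LYP-D3(BJ)/def2-TZVP the ranking comes out the same in 59, opposite in none, too close to call in 8; this pair was itself counted for the class. For a pair of the class that was not counted, the difference at B3LYP-D3(BJ)/def2-SVP is kept as the estimate at B3LYP-D3(BJ)/def2-TZVP, with 1.3 kcal/mol either way covering eight cases out of ten; in 59 of the 67 ranked pairs the lower member stays the same; a difference changes by 0.6 kcal/mol in the median, a reaction energy on its own shifts by 5.4 kcal/mol: at least twice as much; whether either level is right in itself, these counts do not say. Carried over unchanged, this pair's difference would be off by 0.4 kcal/mol, within the 1.3 kcal/mol allowed; the ranking is the same both times: the trifluoromethyl member lies lower at B3LYP-D3(BJ)/def2-SVP and at B3LYP-D3(BJ)/def2-TZVP.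

How often such an estimate holds was counted on some computed cases of the class; for further cases it may hold less often.

On the same geometries the more reliable ωB97M-V/def2-TZVP gives reaction energies of -40.8 kcal/mol for the trifluoromethyl member and -38.0 kcal/mol for the vinyl member.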